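The forecaster had before it only the drawn structures, the list of bonds that change, and the question asked; it had no energy, no distance and no bond order from any calculation. What the drawing offers is this. The reactant `[H]/N=C1/[C:2](=[NH2+])[C@@H:7](N)[N:5]1[CH2-:4]` is a four-membered ring. Its ring nitrogen N5 carries an exocyclic methylene carbon, C4, drawn with a negative formal charge. The ring carbon C2 carries an exocyclic nitrogen drawn with a positive formal charge, and the neighbouring ring carbon C7 bears an amino group and a hydrogen. In the product `[H]/N=C(/[C:2](N)=[CH:7]/N)[N:5]=[CH2:4]` the ring is gone and no formal charge remains. The bond C7-N5 breaks. C4-N5 rises to a double bond, and C2-C7 rises to a double bond, while the nitrogen on C2 is drawn as a neutral amino group.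

From this the forecaster reasoned that the electron pair on C4 would push toward N5. It pictured N5 releasing C7 in response, and it expected the pair of the breaking bond to move toward C2 and onward to the cationic nitrogen. The forecaster argued that the amino group on C7 should support positive character developing there as the bond stretches. In the forecaster's view the cationic group on C2 would take up the departing pair, and the carbanionic carbon would be a poor resting state with a strong internal push. Opening the small ring and cancelling both charges in the same step should, the forecaster thought, release a great deal of energy. It therefore expected a low barrier. It also expected that only a limited stretch of the ring bond would be needed before the electron flow takes over, and that the geometry at the top would still look like the closed ring.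

The geometry comes first in the computed results. The optimised ring has a C7-N5 distance of 1.51 Å at the reactant end of the path, and the saddle point, characterised by a single imaginary frequency of 312i cm-1, shows a C7-N5 distance of 1.76 Å at the transition state. On this length, the forecast of 1.95 Å for C7-N5 was 0.19 Å too long.

How the electrons are distributed at that point needs a convention: bond orders are Wiberg bond orders in the IAO basis and charges are IAO charges, at B3LYP-D3(BJ)/def2-SVP. The saddle point has C7-N5 with a bond order of 0.59 at the transition state, alongside C4-N5 with a bond order of 1.63 and C2-C7 with a bond order of 1.07. For the breaking bond, C7-N5 stands at 33% of its change in bond order. The atoms at its two ends can be followed by their charges. The calculation assigns N5 with a charge of -0.05 e at the reactant end of the path and C7 with a charge of 0.10 e. At the top of the path it finds N5 with a charge of -0.12 e at the transition state and C7 with a charge of 0.09 e. Regarding the course of the path, the path has a single stage. As to where the saddle point lies along it, the blind forecast that the transition state would be early holds: this is an early transition state.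

The energies remain, and they too need their convention stated: energies are given in electronic energy at ωB97M-V/def2-TZVP//B3LYP-D3(BJ)/def2-SVP in the gas phase, unless something else is named, and a barrier is counted from the minimum at the reactant end of the path. Between ring and open chain the computation yields a -48.0 kcal/mol reaction energy in electronic energy between the minima at the two ends of the path at ωB97M-V/def2-TZVP//B3LYP-D3(BJ)/def2-SVP in the gas phase. The height of the saddle point was evaluated with three functionals on one set of geometries. One of them gives a barrier in electronic energy above the minimum at the reactant end of the path at B3LYP-D3(BJ)/def2-SVP in the gas phase that comes to 4.5 kcal/mol. A second gives a barrier in electronic energy above the minimum at the reactant end of the path at M06-2X/def2-TZVP//B3LYP-D3(BJ)/def2-SVP in the gas phase that comes to 5.1 kcal/mol. The third, the reference for this discussion, gives a barrier in electronic energy above the minimum at the reactant end of the path at ωB97M-V/def2-TZVP//B3LYP-D3(BJ)/def2-SVP in the gas phase that comes to 4.4 kcal/mol. The blind forecast of 9.0 kcal/mol for the barrier in electronic energy above the minimum at the reactant end of the path at ωB97M-V/def2-TZVP//B3LYP-D3(BJ)/def2-SVP in the gas phase was 4.6 kcal/mol too high.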